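I start from the drawing: `CN(C)C(=O)[C:12]1=[CH:5][CH:4]=[CH:13][CH2:10][CH2:9]1.[CH2:1]=[CH2:11]>>CN(C)C(=O)[c:12]1[cH:5][cH:4][cH:13][cH:10][cH:9]1.[CH3:1][CH3:11]`. The ring on the left has six carbons. C12 carries the dimethylamide group. C12 is double-bonded to C5, and C4 is double-bonded to C13. C9 and C10 are the two ring carbons that each carry two hydrogens. C9 is the ring neighbour of C12, so the amide group sits one atom away from H9. C10 has C13 as its other neighbour, and H10 sits on C10. The second molecule has no substituent at all, only the two carbons C1 and C11 joined by a double bond.

Now I read the change. H10 leaves C10 and lands on C1. H9 leaves C9 and lands on C11. Two bonds form and two break. C1-C11 drops to a single bond. On the right the ring is a benzene ring, with the dimethylamide group still on C12.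

The step drawn here, read from left to right, is a transfer of two hydrogens from a dihydroarene to an alkene, drawn as one step.

Three questions are open. How high is the barrier? From where do I count it? How much does its value depend on the method?

I fix my terms now: the level is ωB97M-V/def2-TZVP//B3LYP-D3(BJ)/def2-SVP in the gas phase and the energies are given in electronic energy, unless something else is named; a barrier is counted from the separated molecules. The saddle point of this step carries a barrier of 32.9 kcal/mol in electronic energy above the separated molecules at ωB97M-V/def2-TZVP//B3LYP-D3(BJ)/def2-SVP in the gas phase.

The two partners also form a complex. That gives me a second zero. Taking it as my start, I write down a barrier of 36.9 kcal/mol in electronic energy above the complex of the two partners at ωB97M-V/def2-TZVP//B3LYP-D3(BJ)/def2-SVP in the gas phase.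

I want the distance between the two zeros too. What is it on the level that produced the structures? Counted from the complex of the two partners the barrier in electronic energy at B3LYP-D3(BJ)/def2-SVP in the gas phase is 6.1 kcal/mol higher than counted from the separated molecules. One caution: in a basis of this size each partner borrows the other's basis functions once the two are close, which lowers the complex and the transition state by a few kcal/mol against the separated molecules (basis-set superposition).

Next I hold the structures fixed and change only the method. Keeping the structures of the saddle point and of the minima on both sides as B3LYP-D3(BJ)/def2-SVP gave them, the barrier in electronic energy above the separated molecules in the gas phase is 21.4 kcal/mol at B3LYP-D3(BJ)/def2-SVP, 23.7 kcal/mol at B3LYP-D3(BJ)/6-31G(d), 26.1 kcal/mol at B3LYP-D3(BJ)/def2-TZVP and 32.9 kcal/mol at ωB97M-V/def2-TZVP.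

I take the shifts one basis set at a time. In the calculation, going from B3LYP-D3(BJ)/def2-SVP to B3LYP-D3(BJ)/6-31G(d)//B3LYP-D3(BJ)/def2-SVP, in electronic energy in the gas phase, raises the barrier, counted from the separated molecules, by 2.3 kcal/mol. Then I turn to the other basis set. In the same way, going from B3LYP-D3(BJ)/def2-SVP to B3LYP-D3(BJ)/def2-TZVP//B3LYP-D3(BJ)/def2-SVP, in electronic energy in the gas phase, raises the barrier, counted from the separated molecules, by 4.7 kcal/mol.

One question remains: where does the step lead? I find a reaction energy in electronic energy between the minima at the two ends of the path at B3LYP-D3(BJ)/def2-SVP in the gas phase that comes to -41.3 kcal/mol. The calculation gives a reaction energy in electronic energy between the minima at the two ends of the path at ωB97M-V/def2-TZVP//B3LYP-D3(BJ)/def2-SVP in the gas phase that comes to -38.8 kcal/mol.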